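`CNC(=O)[C@H]1C[C@@:3]2(C)[N:5]=[CH:8][C@@H:4]1[N:9]=[N:6]2`

Which bonds does this step change, where does it stand in its class, and what margin belongs to a further step of that class? C3 carries a methyl group and a ring methylene, C4 carries one hydrogen and the ring carbon that bears the methylamide group, and the reaction as drawn is `CNC(=O)[C@H]1C[C@@:3]2(C)[N:5]=[CH:8][C@@H:4]1[N:9]=[N:6]2>>CNC(=O)[C@H]1C[C:3](C)=[N:5][CH:8]=[CH:4]1.[N:9]#[N:6]`. As drawn, from left to right, this step is a retro-Diels-Alder loss of dinitrogen from the bicyclic adduct of an azine and an alkene. The reactant `CNC(=O)[C@H]1C[C@@:3]2(C)[N:5]=[CH:8][C@@H:4]1[N:9]=[N:6]2` is that bicyclic adduct: C3 and C4 are its bridgeheads, linked through N6 and N9, through N5 and C8, and through the methylene and the amide-bearing carbon. On the product side stand two molecules. One is dinitrogen, `[N:9]#[N:6]`, made of N6 and N9. The other, `CNC(=O)[C@@H]1[CH:4]=[CH:8][N:5]=[C:3](C)C1`, is a six-membered ring with one nitrogen atom, and it keeps the methyl and methylamide groups as substituents. The C3-N6 bond breaks, and the N9-C4 bond breaks. No bond joins two atoms that stood apart in the reactant. The C3-N5 bond rises to a double bond, the C4-C8 bond rises to a double bond, and the C8-N5 bond drops to a single bond. The N6-N9 double bond of the reactant stands as the triple bond of dinitrogen. All energies are electronic energies in the gas phase; by reaction energy is meant the difference between the separate, relaxed molecules of the two sides; one set of geometries, optimised at B3LYP-D3(BJ)/def2-SVP, serves both levels. The reaction energy of this step is -38.5 kcal/mol at B3LYP/def2-SVP, -33.6 kcal/mol at B3LYP-D3(BJ)/def2-SVP: a shift of +4.9 kcal/mol. Within the class, over 538 counted steps, the shift has its median at +5.4 kcal/mol; +4.8 kcal/mol to +5.9 kcal/mol holds eight of ten; this step is among those counted and lies inside that span. As to a further step of the class, the estimate of the reaction energy at B3LYP-D3(BJ)/def2-SVP is the value at B3LYP/def2-SVP plus 5.4 kcal/mol, give or take 0.6 kcal/mol, that span's farthest reach from its median; what the margin covers is the shift's spread among the counted steps, not the error of either level. This step by the rule: -38.5 kcal/mol plus 5.4 kcal/mol comes to -33.1 kcal/mol; the calculation at B3LYP-D3(BJ)/def2-SVP has -33.6 kcal/mol, 0.5 kcal/mol away, inside the margin.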